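`NC(=O)[CH:7]=[CH2:10].COc1ccc([C:8](=[O:5])[O:3][OH:9])cc1`

Start with what sits on the reacting atoms. C7 carries the amide group and C10 is a methylene end, and the two share a double bond. In the other molecule, C8 bears the carbonyl oxygen O5 and stands on a benzene ring with a methoxy group. C8 also bears O3, O3 is joined to O9, and O9 carries H9. Here is the step as drawn: `NC(=O)[CH:7]=[CH2:10].COc1ccc([C:8](=[O:5])[O:3][OH:9])cc1>>NC(=O)[C@H:7]1[CH2:10][O:9]1.COc1ccc([C:8]([OH:5])=[O:3])cc1`.

As drawn, from left to right, this step is an epoxidation of an alkene by a peracid (the Prilezhaev reaction).

Now read the two sides against each other. C10-O9, C7-O9 and H9-O5 form, while O9-H9 and O9-O3 break. C10-C7 drops to a single bond, C8-O5 drops to a single bond, and O3-C8 rises to a double bond.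

What would you predict from the structures alone? The forecaster reasoned that the amide group would drain electron density from the double bond. The forecaster thought that the methoxy group would slightly weaken the peracid as an electrophile. The barrier should therefore stand noticeably higher than for a plain alkene. The forecaster pictured O9-O3 stretching at the transition state with H9 still on O9. It expected O9-O3 to change before O9-H9. The forecaster reasoned that an electron-poor alkene would place the transition state somewhat later than a rich one would. The new carbon-oxygen bonds should still be long, and the forecaster judged the transition state central. The forecaster expected one stage, with oxygen transfer, oxygen-oxygen cleavage and the proton shift passing through a single transition state and no plateau.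

Now you can follow the path from the reactant end. The setting, unless another is named: electronic energy, B3LYP-D3(BJ)/def2-SVP, the gas phase, with a barrier measured from the complex of the two partners. Bond orders are Wiberg bond orders in the IAO basis.

Watch C10-O9 and O9-O3. At 4% of the stretch of the path in which the bonds change, the electronic energy at B3LYP-D3(BJ)/def2-SVP in the gas phase is 10.1 kcal/mol above the complex of the two partners, with C10-O9 at 2.35 Å (bond order 0.06), C7-O9 at 2.52 Å (0.05), H9-O5 at 1.67 Å (0.12), O9-H9 at 1.00 Å (0.72), O9-O3 at 1.47 Å (0.92).

Where does the transition state lie? The transition state is reached at 44% of the stretch of the path in which the bonds change.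

Look again at O9-O3 there. At 44% of the stretch of the path in which the bonds change, the electronic energy at B3LYP-D3(BJ)/def2-SVP in the gas phase is 21.3 kcal/mol above the complex of the two partners, with C10-O9 at 1.94 Å (bond order 0.38), C7-O9 at 2.17 Å (0.27), H9-O5 at 1.54 Å (0.20), O9-H9 at 1.03 Å (0.66), O9-O3 at 1.84 Å (0.51).

How high is that climb? The calculation gives a 30.4 kcal/mol barrier at ωB97M-V/def2-TZVP//B3LYP-D3(BJ)/def2-SVP in the gas phase, in electronic energy, above the complex of the two partners. Beside it stands a 21.3 kcal/mol barrier at B3LYP-D3(BJ)/def2-SVP in the gas phase, in electronic energy, above the complex of the two partners. The blind forecast of 20.0 kcal/mol for the barrier in electronic energy above the complex of the two partners at B3LYP-D3(BJ)/def2-SVP in the gas phase proved 1.3 kcal/mol too low, which counts as a hit.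

The blind forecast that the transition state would be central does not hold: judged by how far the bond changes have come at the transition state, 30% on average (under 40% early, over 60% late), the transition state is early; the per cent of the stretch says where it lies on the way, which is another measure.

And do the bonds change together or one after the other? The blind forecast that O9-O3 would change before O9-H9 along the path holds: along the path O9-O3 changes before O9-H9. Along the path O9-O3 changes before H9-O5, and along the path H9-O5 and O9-H9 change together. Take the two bonds that break: O9-O3 is half changed at 46% of the stretch of the path in which the bonds change, and O9-H9 is half changed at 75% of that stretch.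

The blind forecast that the path would run in one stage holds: along the path the bonds change in one stage.

From the point at 44% of the stretch of the path in which the bonds change, the energy has 79.0 kcal/mol yet to fall to the minimum at the product end of the path. The step has a -57.7 kcal/mol reaction energy at B3LYP-D3(BJ)/def2-SVP in the gas phase, in electronic energy, between the minima at the two ends of the path.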